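The bonds to be made and broken stand in the labelled reaction: `O=c1o[cH:7][cH:3][cH:8][c:1]1F.C[C:6]#[C:9]c1ccccc1>>C[C:6]1=[C:9](c2ccccc2)[C@@H:7]2OC(=O)[C@@:1]1(F)[CH:8]=[CH:3]2`. As drawn, from left to right, this step is a Diels-Alder reaction of a 2-pyrone with an alkyne. Two bonds form, C1-C6 and C7-C9, and none breaks. C1-C8 and C3-C7, the two ring double bonds of the pyrone as drawn, each drop to a single bond. C8-C3, drawn as the single bond between them, rises to a double bond. C6-C9, the triple bond of the alkyne, becomes a double bond. The pyrone is a six-membered ring of five carbons and one oxygen. The ring runs from the carbonyl carbon through the ring oxygen to C7, then on to C3, C8 and C1, and C1 is bonded back to the carbonyl carbon. C1 carries the fluorine atom and stands next to the carbonyl carbon. C7 carries a hydrogen atom and stands next to the ring oxygen. C3 and C8 each carry a hydrogen atom. C1 and C7 are the ends of the carbon chain C1, C8, C3, C7. The alkyne carries a methyl group on C6 and a phenyl group on C9. The fluorine-bearing C1 is joined to the methyl-bearing C6, and the oxygen-bearing C7 to the phenyl-bearing C9. New in the product is a six-membered carbocycle of C1, C6, C9, C7, C3 and C8, bridged from C1 to C7 by the intact ring ester group. C1 and C7 are the bridgehead atoms: C1 now bears fluorine, C6, C8 and the carbonyl carbon, and C7 bears hydrogen, the ring oxygen, C3 and C9. Barriers from the separated molecules, in electronic energy, in the gas phase, on geometries optimised at B3LYP-D3(BJ)/def2-SVP. 22.6 kcal/mol at M06-2X/def2-TZVP, 21.5 kcal/mol at ωB97M-V/def2-TZVP: this step's barrier moves by -1.1 kcal/mol between the two. The class's own record, 163 steps computed alike: a median move of -0.5 kcal/mol, eight of ten from -1.0 kcal/mol to -0.1 kcal/mol: this step lies under the lower end of that span. Between M06-2X/def2-TZVP and ωB97M-V/def2-TZVP the class's median move is small, -0.5 kcal/mol: on a next step of this class computed alike it is the allowance that counts: 0.5 kcal/mol around the barrier at M06-2X/def2-TZVP with the median added, as in eight of ten or more of these steps. For this step the sum did not come within the allowance: 22.1 kcal/mol, 0.6 kcal/mol from its barrier at ωB97M-V/def2-TZVP; with nothing added the two barriers lie 1.1 kcal/mol apart; this step is itself among the 163 steps counted.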